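A: On first sight the forecaster thought that the ring would lose sulfur dioxide in one concerted event, with both carbon-sulfur bonds stretching on the way out.

B: Before the reasoning goes on, what is actually drawn?

A: The drawn reactant `COc1ccc([C:4]2=[C:8](C)[CH2:9][S:2](=O)(=O)[CH2:3]2)cc1` holds a five-membered ring. The ring runs from S2 to C3, on to C4, C8 and C9, and back to S2. S2 carries two oxygens, C4 carries the methoxyphenyl group, C8 carries a methyl group, and a double bond joins C4 and C8. C9-S2 and C3-S2 break. C9-C8 and C4-C3 rise to double bonds, and C8-C4 drops to a single bond. The products are the diene `C=C(C)C(=C)c1ccc(OC)cc1` and sulfur dioxide `O=S=O`.

A: As drawn, from left to right, this step is a cheletropic loss of sulfur dioxide from a 3-sulfolene to a diene.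

B: How did the forecaster weigh the two substituents when it thought about the height of the climb?

A: The forecaster reasoned that the aryl group on C4 would conjugate with the forming diene and support the developing allylic character. The forecaster assumed that the methyl on C8 would add a small stabilization. The forecaster expected the barrier to resemble that of a plain substituted ring of this kind, since neither group stands directly on a breaking bond. It also expected a slightly easier climb than for an unsubstituted ring, since the aryl group should help delocalize the incipient diene.

B: And the two breaking bonds?

A: Both should stretch considerably at the transition state. The forecaster reasoned that the aryl-bearing side would be slightly better at supporting partial charge, which is probably mistaken, since the aryl group can conjugate through the double bond with a charge at C9 rather than at C3. On that premise it expected C3-S2 to be the longer bond, with C9-S2 a small step behind. The forecaster pictured the diene as partly formed at that point, and it judged the transition state to be central.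

B: Then to the calculation. How high is the climb?

A: Barriers are counted from the minimum at the reactant end of the path; unless something else is named they are given in free energy (harmonic, 1 atm), in the gas phase, at ωB97M-V/def2-TZVP//B3LYP-D3(BJ)/def2-SVP. In the calculation, keeping the structures of the saddle point and of the minima on both sides as B3LYP-D3(BJ)/def2-SVP gave them, the barrier in free energy (harmonic, 1 atm) above the minimum at the reactant end of the path in the gas phase is 18.3 kcal/mol at B3LYP-D3(BJ)/def2-SVP, 22.4 kcal/mol at B3LYP/6-31G(d), 21.4 kcal/mol at B3LYP-D3(BJ)/6-31G(d), 31.2 kcal/mol at M06-2X/def2-TZVP and 33.1 kcal/mol at ωB97M-V/def2-TZVP. The blind forecast of 36.0 kcal/mol for the barrier in free energy (harmonic, 1 atm) above the minimum at the reactant end of the path at ωB97M-V/def2-TZVP//B3LYP-D3(BJ)/def2-SVP in the gas phase came out 2.9 kcal/mol too high.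

B: What about the two ends of the path, and what lies between them?

A: The step carries a reaction energy in free energy (harmonic, 1 atm) between the minima at the two ends of the path at ωB97M-V/def2-TZVP//B3LYP-D3(BJ)/def2-SVP in the gas phase that comes to 10.7 kcal/mol. The path has a single stage.

B: Now the geometry of the ring bonds to sulfur.

A: The ring carries C9-S2 measuring 1.83 Å at the reactant end of the path and C3-S2 measuring 1.83 Å. The optimised saddle point has C9-S2 measuring 2.46 Å at the transition state. The forecast of 2.38 Å for C9-S2 came out 0.08 Å too short, which counts as a hit. On the other side of S2, the same structure has C3-S2 measuring 2.13 Å. The forecast of 2.45 Å for C3-S2 came out 0.32 Å too long. The guess that C3-S2 would be the longer bond did not hold.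

B: What does the bonding look like at that point?

A: The charges are IAO charges and the bond orders are of Wiberg's kind, in the IAO basis, at B3LYP-D3(BJ)/def2-SVP. For the pair around sulfur, the bond order of C9-S2 at the transition state, 0.28, is smaller than that of C3-S2, 0.46. The carbon chain of the coming diene shows a bond order of 1.42 for C9-C8 at the transition state, a bond order of 1.28 for C4-C3 and a bond order of 1.40 for C8-C4. S2 itself carries a charge of 1.92 e on S2 at the reactant end of the path, and then a charge of 1.52 e on S2 at the transition state.

B: Put each breaking bond on a scale. Where does it stand?

A: C9-S2 stands at 63% of its change in bond order. Likewise, C3-S2 stands at 43% of its change in bond order. At the transition state, C9-S2 is further along than C3-S2.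

B: And the transition state as a whole?

A: The two breaking bonds have made 53% of their change in bond order on average at the transition state. The blind forecast that the transition state would be central holds: this is a central transition state.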